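`C[Si](C)(C)C[n:6]1[n:7][c:9](C)[o:4][c:5]1=O`

A methyl group on C9, a trimethylsilylmethyl group on N6 and a carbonyl oxygen on C5: these sit at the reacting atoms of `C[Si](C)(C)C[n:6]1[n:7][c:9](C)[o:4][c:5]1=O>>C[Si](C)(C)C[N-:6][N+:7]#[C:9]C.O=[C:5]=[O:4]`. As drawn, from left to right, this step is a loss of carbon dioxide from a 1,3,4-oxadiazol-2(3H)-one to a nitrile imine.

What is the reactant? It is `C[c:9]1[n:7][n:6](C[Si](C)(C)C)[c:5](=O)[o:4]1`, a five-membered ring of N6, N7, C9, O4 and C5. O4 stands between the two ring carbons, C9 and C5. The two nitrogens are neighbours, N7 joined to C9 and N6 joined to C5. C5 bears its carbonyl oxygen outside the ring. A methylene group links N6 to the silicon atom, which carries three methyl groups of its own. The reactant has no formal charges.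

Which bonds break? Two ring bonds break, C9-O4 and N6-C5. They share no atom, and cutting both divides the ring into two fragments. One fragment holds N6, N7 and C9. The other holds C5, O4 and the carbonyl oxygen. The methyl group on C9 and the trimethylsilylmethyl group on N6 stay on their atoms, and the bonds within these groups are drawn alike on both sides.

What is new in the products? The fragment with C5 leaves as `O=[C:5]=[O:4]`: C5-O4 rises to a double bond, and C5 now bears two double bonds to oxygen. The other fragment is `C[C:9]#[N+:7][N-:6]C[Si](C)(C)C`, an open chain: C9-N7 is drawn as a triple bond, N7 bears a formal positive charge, and N6 bears a formal negative charge.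

Both barriers are electronic energies in the gas phase, counted from the reactant at its lowest located minimum, on geometries from B3LYP-D3(BJ)/def2-SVP. Between B3LYP-D3(BJ)/def2-SVP and B3LYP-D3(BJ)/def2-TZVP this step's barrier moves by -2.5 kcal/mol: from 55.0 kcal/mol to 52.5 kcal/mol. Of its class 83 steps are computed alike: for them that move has a median of -2.7 kcal/mol, and eight of ten lie between -3.3 kcal/mol and -2.5 kcal/mol: this step lies at the upper edge of that span. In eight of ten or more of these steps the class's median, added to the barrier at B3LYP-D3(BJ)/def2-SVP, gave the barrier at B3LYP-D3(BJ)/def2-TZVP to within 0.6 kcal/mol: on a next step of the class computed alike allow for that much. For this step the sum is 52.3 kcal/mol and the barrier at B3LYP-D3(BJ)/def2-TZVP 52.5 kcal/mol: 0.2 kcal/mol apart, within the allowance; taken as it is, the barrier at B3LYP-D3(BJ)/def2-SVP misses that at B3LYP-D3(BJ)/def2-TZVP by 2.5 kcal/mol; this step is one of the 83 steps counted.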